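`C/[N:3]=[N+:4](\C)[N-:1]C1CC1.FC[C:7]#[CH:2]>>C[N:3]1[N:4](C)[N:1](C2CC2)[C:7](CF)=[CH:2]1`

`C/[N:3]=[N+:4](\C)[N-:1]C.FC[C:7]#[CH:2]>>C[N:3]1[N:4](C)[N:1](C)[C:7](CF)=[CH:2]1`

Taken from left to right as drawn, each of the two reactions is a 1,3-dipolar cycloaddition of an azimine to an alkyne.

The two reactions differ at one position: N1 carries a cyclopropyl group in the cyclopropyl member and a methyl group in the methyl member. On the left-hand side of each reaction stand two molecules. One is the azimine, an open chain of the three nitrogens N3, N4 and N1, with a positive formal charge on N4 and a negative one on N1. The other is the alkyne, with the fluoromethyl group on C7 and a hydrogen on C2. On the right-hand side stands one neutral molecule, containing a ring of five atoms: N3, N4, N1, C7 and C2. The right-hand side has two bonds that the left-hand side lacks: N3-C2 forms, and N1-C7 forms. None of the drawn bonds breaks. N3-N4 drops to a single bond, and C2-C7, a triple bond on the left-hand side, is a double bond on the right-hand side. The varied group sits directly on N1, an atom whose bonds change: on the left-hand side at the negatively charged end of the chain, on the right-hand side on the ring atom joined to N4 and C7.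

Reaction energies are ranked with their signs, the more negative being the lower, and not ranked at 1.0 kcal/mol or less apart; either member's reaction energy is a difference between the separate, relaxed molecules of the two sides: right-hand side less left-hand side; the structures of reactants and products were optimised once, at B3LYP-D3(BJ)/def2-SVP, and both levels use them; gas phase and electronic energy are common to the four reaction energies.

At B3LYP-D3(BJ)/def2-SVP the cyclopropyl member shows a reaction energy of -58.0 kcal/mol, the methyl member one of -57.4 kcal/mol; the two differ by 0.6 kcal/mol: too close to call.

The cyclopropyl member's reaction energy at ωB97M-V/def2-TZVP amounts to -58.0 kcal/mol, the methyl member's to -56.3 kcal/mol; the two differ by 1.7 kcal/mol, with the cyclopropyl member the lower.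

Subtracting the cyclopropyl member's reaction energy from the methyl member's gives the energy of a formal exchange: the methyl member's reaction forwards, the cyclopropyl member's backwards.

As the level changes, the cyclopropyl member's reaction energy shifts by 0.0 kcal/mol, the methyl member's by +1.1 kcal/mol; the difference between the two changes by 1.1 kcal/mol, from +0.6 kcal/mol to +1.7 kcal/mol.

For this class the count runs over 570 pairs, which draw on 377 reactions: 1.1 kcal/mol is the median size of a difference's change, 1.6 kcal/mol that of a reaction energy's shift; in eight pairs out of ten the change is 2.0 kcal/mol or less; 447 pairs can be ranked at B3LYP-D3(BJ)/def2-SVP, and at ωB97M-V/def2-TZVP the ranking is unchanged in 417, reversed in 1 and lost, as too close, in 29; the pairs counted for the class include this pair.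

For a pair of the class that was not counted, no correction is applied: the difference at B3LYP-D3(BJ)/def2-SVP is taken over at ωB97M-V/def2-TZVP, and eight times out of ten that misses by 2.0 kcal/mol or less; the lower member stays the lower in 417 of 447 pairs that can be ranked; for a single reaction energy the median shift is 1.6 kcal/mol: above a difference's 1.1 kcal/mol, yet under twice that; agreement between the two settings is counted; the accuracy of either level is a separate matter.

The rule, applied to this pair, misses by 1.1 kcal/mol, within the 2.0 kcal/mol allowed; at B3LYP-D3(BJ)/def2-SVP no lower member can be named, while at ωB97M-V/def2-TZVP the cyclopropyl member lies lower.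

How often such an estimate holds was counted on some computed cases of the class; for further cases it may hold less often.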